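Start with what all four paths share. You have the same two molecules, the dipole `CC[N+:9](=[CH2:3])[O-:5]` and the imine `C[N:2]=[CH2:4]`. In the dipole, C3 is doubly bonded to N9, N9 carries the ethyl group and a formal plus charge, and O5 is singly bonded to N9 with a formal minus charge. In the imine, N2 carries a methyl group and is doubly bonded to C4. On every path C3 and O5, the two ends of the dipole, each take one imine atom, and the reacting atoms form a ring of five atoms at the transition state.

Where, then, do the paths part? The imine can add in two ways round. Put C4 on the dipole oxygen and you get `CC[N+:9](=[CH2:3])[O-:5].C[N:2]=[CH2:4]>>CC[N:9]1[CH2:3][N:2](C)[CH2:4][O:5]1`. There C3-N2 forms, O5-C4 forms, C3-N9 drops to a single bond and N2-C4 drops to a single bond. Put C4 on the dipole carbon and you get `CC[N+:9](=[CH2:3])[O-:5].C[N:2]=[CH2:4]>>CC[N:9]1[CH2:3][CH2:4][N:2](C)[O:5]1`. Here C3-C4 forms, O5-N2 forms, C3-N9 drops to a single bond and C4-N2 drops to a single bond.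

Each way round comes in two forms with the same bonds, and these go by name. In exo, the methyl group on N2 points away from N9; in endo, it points to the side of N9. That gives you four paths: exo carbon to dipole oxygen, endo carbon to dipole oxygen, endo carbon to dipole carbon and exo carbon to dipole carbon. For the exo carbon to dipole carbon path and for the endo carbon to dipole carbon path alike: this way round is one of two ways in which these two partners could add; calculation alone does not settle which way such partners take in an experiment.

What is open? How far has each new bond come at each transition state? How high does each barrier stand? And what goes with the barrier across the four?

Before you read the saddle points, one convention: bond orders are Wiberg bond orders in the IAO basis and charges are IAO charges, at B3LYP-D3(BJ)/def2-SVP.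

Begin with the pair that bonds C4 to the dipole oxygen. The optimised structure has lengths of 2.04 Å for C3-N2 and 1.99 Å for O5-C4 at the transition state of the exo carbon to dipole oxygen path. How far have the two new bonds come? At the transition state of the exo carbon to dipole oxygen path, O5-C4 and C3-N2 are about equally far along. The transition state of the exo carbon to dipole oxygen path is central. And its partner? It shows lengths of 1.95 Å for C3-N2 and 2.16 Å for O5-C4 at the transition state of the endo carbon to dipole oxygen path. Where does that saddle point stand on the path? The transition state of the endo carbon to dipole oxygen path is early.

Now the pair that bonds C4 to the dipole carbon. The endo form comes to lengths of 1.90 Å for C3-C4 and 2.23 Å for O5-N2 at the transition state of the endo carbon to dipole carbon path. Which new bond has come further? At the transition state of the endo carbon to dipole carbon path, O5-N2 is less advanced than C3-C4, and the transition state of the endo carbon to dipole carbon path is central. The exo form has lengths of 1.92 Å for C3-C4 and 2.21 Å for O5-N2 at the transition state of the exo carbon to dipole carbon path. Again, which new bond has come further? C3-C4 is further along than O5-N2 at the transition state of the exo carbon to dipole carbon path, and the transition state of the exo carbon to dipole carbon path is central.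

Now the energies. Barriers are counted from the separated molecules; unless something else is named they are given in electronic energy, in the gas phase, at ωB97M-V/def2-TZVP//B3LYP-D3(BJ)/def2-SVP. How high do the four saddle points stand? In rising order of the barrier in electronic energy above the separated molecules at ωB97M-V/def2-TZVP//B3LYP-D3(BJ)/def2-SVP in the gas phase: the endo carbon to dipole oxygen path, 9.9 kcal/mol; the exo carbon to dipole oxygen path, 13.7 kcal/mol; the exo carbon to dipole carbon path, 21.1 kcal/mol; the endo carbon to dipole carbon path, 25.1 kcal/mol. What of the two paths that make the same bonds to the dipole oxygen? The barrier in electronic energy above the separated molecules at ωB97M-V/def2-TZVP//B3LYP-D3(BJ)/def2-SVP in the gas phase of the endo carbon to dipole oxygen path lies 3.8 kcal/mol below that of the exo carbon to dipole oxygen path. The endo carbon to dipole oxygen path is favoured over the exo carbon to dipole oxygen path, of the paths computed.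

Where do the four saddle points differ? Look at the charges, and begin with C3. In rising order of the charge on C3 at the transition state: the exo carbon to dipole carbon path, -0.19 e, and the endo carbon to dipole carbon path, -0.18 e, about the same; the exo carbon to dipole oxygen path, -0.12 e, and the endo carbon to dipole oxygen path, -0.11 e, about the same. Next comes O5. In rising order of the charge on O5 at the transition state: the endo carbon to dipole oxygen path, -0.49 e; the exo carbon to dipole oxygen path, -0.44 e; the endo carbon to dipole carbon path, -0.38 e, and the exo carbon to dipole carbon path, -0.38 e, about the same. Does the charge on O5 go along with the barrier here?

Among the four paths, in every pair that differs in both, the lower barrier in electronic energy above the separated molecules at ωB97M-V/def2-TZVP//B3LYP-D3(BJ)/def2-SVP in the gas phase goes with the more negative charge on O5 at the transition state; in one further pair the barrier differs though that charge does not.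

Now the reaction energies. In rising order of the reaction energy in electronic energy between the separate, relaxed molecules of the two sides at ωB97M-V/def2-TZVP//B3LYP-D3(BJ)/def2-SVP in the gas phase: the endo carbon to dipole oxygen path, -26.7 kcal/mol, and the exo carbon to dipole oxygen path, -26.7 kcal/mol, about the same; the exo carbon to dipole carbon path, -3.1 kcal/mol, and the endo carbon to dipole carbon path, -3.0 kcal/mol, about the same. Does the reaction energy go along with the barrier here?

Among the four paths, in every pair that differs in both, the lower barrier in electronic energy above the separated molecules at ωB97M-V/def2-TZVP//B3LYP-D3(BJ)/def2-SVP in the gas phase goes with the lower reaction energy between the separate, relaxed molecules of the two sides; in two further pairs the barrier differs though the reaction energy does not.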